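In `CN(C)C(=O)[C@H:7]([CH3:5])[Se@:1](C)=[O:6]>>CN(C)C(=O)[CH:7]=[CH2:5].C[Se:1][OH:6]`, a dimethylamide group and the selenium atom Se1 both sit on C7, and the methyl carbon C5 is bonded to that same carbon. The step drawn here, read from left to right, is a selenoxide syn elimination. In the reactant, Se1 carries a methyl group and the oxygen O6, drawn with a double bond, and its third bond runs to C7, which also holds one hydrogen. C7 and Se1 are each drawn with a specified configuration. C5 holds three hydrogens, and one of them, H5, passes from C5 to O6: H5-C5 breaks and H5-O6 forms. C7-Se1 breaks in the same step. C5-C7 rises to a double bond, and Se1-O6 drops to a single bond. One product, `[CH2:5]=[CH:7]C(=O)N(C)C`, is an alkene with the dimethylamide group on C7 and a methylene end at C5. The other, `C[Se:1][OH:6]`, has Se1 bonded to its methyl group and to O6, which bears the former H5. At the saddle point, the reacting atoms Se1, O6, H5, C5 and C7 form a ring of five atoms. The shape there is s-cis: the oxygen of the carbonyl group on C7 stands on the same side of its bond to C7 as the forming double bond C5-C7. No structure was relaxed in a solvent model: each such model acts on the gas-phase geometries as they are; barriers are told in electronic energy, at B3LYP-D3(BJ)/def2-SVP; the zero of every barrier is the reactant at its lowest located minimum. The barrier of this step is 20.5 kcal/mol in the gas phase, 19.9 kcal/mol in a conductor-like polarizable continuum model of acetonitrile, and the shift is -0.6 kcal/mol. Among the steps counted for the class, 134 in all, eight of ten shifts lie from +0.8 kcal/mol to +3.0 kcal/mol, around a median of +2.1 kcal/mol; this step, itself counted, lies below that span. Turning to a further step of this class, the barrier in the gas phase plus 2.1 kcal/mol serves as the estimate of the one in the conductor-like model of acetonitrile, in most cases within 1.3 kcal/mol, the farthest that the span runs from its median; such a margin leaves the continuum model's own error aside; with 1.3 kcal/mol of margin on 2.1 kcal/mol, eight cases of ten share the sign of the shift, while its size runs from +0.8 kcal/mol to +3.0 kcal/mol. For the step at hand, 20.5 kcal/mol plus 2.1 kcal/mol gives 22.6 kcal/mol, while the conductor-like model of acetonitrile gives 19.9 kcal/mol; the gap, 2.7 kcal/mol, lies outside the margin; with nothing added the gap would be 0.6 kcal/mol: on this step the rule does worse than leaving the barrier as it is.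

How often such an estimate holds was counted on some computed cases of the class; for further cases it may hold less often.

This step's gas-phase barrier is better taken from ωB97M-V/def2-TZVP, which on the same geometries gives 28.3 kcal/mol.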